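Given the step `O=[C:8]=[CH:1]F.CC(Cl)=[C:6]=[O:5]>>C/C(Cl)=[C:6]1/[C@H:1](F)[C:8](=O)[O:5]1`, which bonds have to be made and changed, between which labelled atoms, and how high is its barrier? The step drawn here, read from left to right, is a [2+2] cycloaddition of two ketenes to a 4-alkylidene beta-lactone (the diketene type).

Two bonds have to be made: C1-C6 and C8-O5. Two bonds that are double in the reactants stay in place: C1-C8 drops to a single bond, and C6-O5 drops to a single bond. No atom leaves, and the product holds every atom of the two ketenes.

One ketene is `O=[C:8]=[CH:1]F`. Its terminal carbon, C1, bears a fluorine and a hydrogen. Its central carbon, C8, is double-bonded to C1 and to an oxygen that has no label, and that carbonyl group stands unchanged on both sides of the arrow.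

The other ketene is `CC(Cl)=[C:6]=[O:5]`. Its central carbon, C6, is double-bonded to O5 and to an unlabelled carbon that bears a methyl group and a chlorine. That carbon-carbon double bond also stands on both sides of the arrow.

The new links join the two molecules at two points. C1-C6 connects the terminal carbon of one ketene to the central carbon of the other, and C8-O5 connects the remaining central carbon to the oxygen. The first ketene therefore reacts across its carbon-carbon double bond, and the second across its carbon-oxygen double bond.

What is new in the product, `C/C(Cl)=[C:6]1\[O:5][C:8](=O)[C@H:1]1F`, is a four-membered ring of C1, C6, O5 and C8. C1 is now a stereocentre that bears fluorine and hydrogen, C8 is a carbonyl carbon inside the ring, and C6 carries the exocyclic double bond.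

B3LYP-D3(BJ)/def2-SVP, gas phase, for energies, geometries and harmonic frequencies alike; in this class two molecules meet at the saddle point, and both barriers count from the separated molecules. Added here is the change in zero-point energy, the energy that a molecule's vibrations keep even at absolute zero. This reaction's barrier: 9.4 kcal/mol in electronic energy, 10.4 kcal/mol with zero-point energy; the correction is +1.0 kcal/mol. In the 272 reactions counted for this class the median correction is +1.3 kcal/mol, four in five from +0.8 kcal/mol to +1.9 kcal/mol. Among these reactions a correction of +1.3 kcal/mol brought the electronic barrier to the one with zero-point energy, within a margin of 0.6 kcal/mol, in at least four cases in five. 9.4 kcal/mol plus 1.3 kcal/mol makes 10.7 kcal/mol; computed: 10.4 kcal/mol; the gap, 0.3 kcal/mol, lies inside the margin.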